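`CCOC(=O)[C:7]1=[C:1](C)[CH2:9][N:6]=[N:2][CH2:4]1>>CCOC(=O)[C:7]([C:1](C)=[CH2:9])=[CH2:4].[N:6]#[N:2]`

`COC(=O)C[C:7]1=[C:1](C)[CH2:9][N:6]=[N:2][CH2:4]1>>COC(=O)C[C:7]([C:1](C)=[CH2:9])=[CH2:4].[N:6]#[N:2]`

Taken from left to right as drawn, each of the two reactions is a retro-Diels-Alder loss of dinitrogen from a 3,6-dihydropyridazine to a diene.

One thing separates the two drawings: the group on C7. The ethoxycarbonyl member has that ester joined to C7 directly through its carbonyl carbon, while the (methoxycarbonyl)methyl member has a methylene between C7 and the carbonyl carbon of its ester. On the left-hand side of each reaction stands one molecule, a six-membered ring made up of C7, C1, C9, N6, N2 and C4. On the right-hand side stand two molecules: an open-chain diene and dinitrogen. The same changes apply to both members. C9-N6 and C4-N2 break, and these are the two bonds that tie the nitrogens to the carbon skeleton. C9-C1 rises to a double bond, C7-C4 rises to a double bond, and C1-C7 drops to a single bond. N2-N6 rises to a triple bond, and those two atoms make up the dinitrogen. On both sides the changed group stands on C7, itself an atom whose bonds change. C4 is next to C7, which puts the group one atom away from the C4-N2 bond. C9 lies beyond C1, which puts C9-N6 further off.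

At neither level is a structure relaxed again: reactants and products stand as optimised at B3LYP-D3(BJ)/def2-SVP; the four reaction energies are electronic energies, computed for the gas phase; both reaction energies are defined alike: the difference between the separate, relaxed molecules of the two sides, with the left-hand side subtracted; two reaction energies within 1.0 kcal/mol of each other are too close to call; otherwise the more negative one is named as the lower.

The ethoxycarbonyl member has a reaction energy of -33.1 kcal/mol at M06-2X/def2-TZVP, the (methoxycarbonyl)methyl member one of -36.3 kcal/mol; the two differ by 3.2 kcal/mol, with the (methoxycarbonyl)methyl member the lower.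

The ethoxycarbonyl member's reaction energy at ωB97M-V/def2-TZVP amounts to -31.8 kcal/mol, the (methoxycarbonyl)methyl member's to -35.2 kcal/mol: a difference of 3.4 kcal/mol, and the (methoxycarbonyl)methyl member lies lower.

The difference, the (methoxycarbonyl)methyl member's reaction energy less the ethoxycarbonyl member's, is what a formal exchange would cost or give: the (methoxycarbonyl)methyl member's reaction forwards together with the ethoxycarbonyl member's backwards.

From M06-2X/def2-TZVP to ωB97M-V/def2-TZVP, +1.3 kcal/mol is the shift of the ethoxycarbonyl member's reaction energy and +1.1 kcal/mol that of the (methoxycarbonyl)methyl member's: the difference goes from -3.2 kcal/mol to -3.4 kcal/mol, a change of 0.2 kcal/mol.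

In this class, where 315 pairs of 253 reactions are counted, 0.3 kcal/mol is the median size of a difference's change, 1.2 kcal/mol that of a reaction energy's shift; in eight pairs out of ten the change is 0.6 kcal/mol or less; of 227 pairs with a lower member at M06-2X/def2-TZVP, that member is still the lower at ωB97M-V/def2-TZVP in 211, the other one in none, and the call is too close in 16; this pair is one of the pairs counted for the class.

For a pair of the class that was not counted, the difference at M06-2X/def2-TZVP serves as the estimate at ωB97M-V/def2-TZVP, to within 0.6 kcal/mol eight times out of ten; the lower member stays the lower in 211 of 227 pairs that can be ranked; one reaction energy alone shifts by 1.2 kcal/mol in the median, at least double the 0.3 kcal/mol of a difference; whether either level is right in itself, these counts do not say.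

Held against that rule, this pair's difference changes by 0.2 kcal/mol, within the rule's 0.6 kcal/mol; at M06-2X/def2-TZVP as at ωB97M-V/def2-TZVP, the lower reaction energy belongs to the (methoxycarbonyl)methyl member.

How often such an estimate holds was counted on some computed cases of the class; for further cases it may hold less often.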